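`OC1C[CH2:6][N:2]1[OH:5].[NH:3]=[CH2:7]`

Look at the ring of six atoms at the saddle point: C6, N2, O5, H5, N3 and C7. Where do these atoms come from? You find C6, N2, O5 and H5 in `OC1C[CH2:6][N:2]1[OH:5]`, and N3 and C7 in `[CH2:7]=[NH:3]`. Now read the drawn molecule `OC1C[CH2:6][N:2]1[OH:5]`. It carries a four-membered ring with N2 and C6 as neighbours, and O5 and H5 make up a hydroxyl group on N2.

What has to happen on the way to `[NH2:3][CH2:7][CH2:6]CC(O)[N:2]=[O:5]`? C6-N2 breaks and the four-membered ring opens, while C7-C6 forms. O5-H5 breaks and N3-H5 forms, so H5 passes from oxygen to nitrogen. N2-O5 rises to a double bond, and C7-N3 drops to a single bond. That makes two bonds formed and two broken in the same step.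

The saddle point and the minima on both sides were optimised at B3LYP-D3(BJ)/def2-SVP in the gas phase. Every other level you meet here is a single point on those geometries. So two questions stand open for you: how high is the barrier at each level, and how far apart do the numbers lie? For what comes next, energies are given in electronic energy at B3LYP-D3(BJ)/def2-SVP in the gas phase, unless something else is named, and a barrier is counted from the separated molecules.

What does the dispersion term do here? At B3LYP-D3(BJ)/def2-SVP, in electronic energy, the D3(BJ) dispersion term lowers the barrier, counted from the separated molecules, by 5.3 kcal/mol. And what happens at the remaining level? In electronic energy in the gas phase, the change from B3LYP-D3(BJ)/def2-SVP to ωB97M-V/def2-TZVP//B3LYP-D3(BJ)/def2-SVP raises the barrier, counted from the separated molecules, by 13.9 kcal/mol.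

So what are the barriers themselves? With the saddle point and the minima on both sides kept as optimised at B3LYP-D3(BJ)/def2-SVP, the barrier in electronic energy above the separated molecules in the gas phase comes to 38.8 kcal/mol at B3LYP-D3(BJ)/def2-SVP, 44.1 kcal/mol at B3LYP/def2-SVP and 52.7 kcal/mol at ωB97M-V/def2-TZVP.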